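Two bonds have to break in `CCOc1ccc(-[c:8]2[n:7][n:2][n:9](C)[n:3]2)cc1>>CCOc1ccc([C:8]#[N+:3][N-:9]C)cc1.[N:7]#[N:2]`: C8-N7 and N9-N2. No new bond between separate atoms is drawn. The five-membered ring runs through C8, N7, N2, N9 and N3 and closes back on C8; N9 carries the methyl group, and C8 carries the ethoxy-substituted benzene ring. N7 and N2, neighbours in the ring, leave as dinitrogen, with N2-N7 drawn as a triple bond. C8, N3 and N9 remain as an open chain, drawn with C8-N3 as a triple bond, a formal positive charge on N3 and a formal negative charge on N9. As drawn, from left to right, this step is a loss of dinitrogen from a 2,5-disubstituted tetrazole to a nitrile imine.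

The saddle point and the minima on both sides were optimised at B3LYP-D3(BJ)/def2-SVP, and every other level in this discussion is a single point on those geometries. The energies discussed here concern heights alone, and the sequence of the two cleavages stays outside their reach. Two questions remain open. How high is the barrier of this one saddle point at each level? How far does that number differ from one level to another?

Barriers are counted from the reactant at its lowest located minimum; unless something else is named they are given in electronic energy, in the gas phase, at B3LYP-D3(BJ)/def2-SVP. For the level of the geometry, the calculation finds a barrier in electronic energy above the reactant at its lowest located minimum at B3LYP-D3(BJ)/def2-SVP in the gas phase that comes to 43.9 kcal/mol. Exchanging the basis set yields a barrier in electronic energy above the reactant at its lowest located minimum at B3LYP-D3(BJ)/6-31G(d)//B3LYP-D3(BJ)/def2-SVP in the gas phase that comes to 42.3 kcal/mol. The next pair of levels shares a functional name, and its first member yields a barrier in electronic energy above the reactant at its lowest located minimum at PBE0-D3(BJ)/def2-SVP//B3LYP-D3(BJ)/def2-SVP in the gas phase that comes to 52.9 kcal/mol. Its second member, with a different basis set, arrives at a barrier in electronic energy above the reactant at its lowest located minimum at PBE0-D3(BJ)/def2-TZVP//B3LYP-D3(BJ)/def2-SVP in the gas phase that comes to 50.1 kcal/mol. The remaining two levels bear other names. One of them has a barrier in electronic energy above the reactant at its lowest located minimum at ωB97M-V/def2-TZVP//B3LYP-D3(BJ)/def2-SVP in the gas phase that comes to 51.3 kcal/mol, and the single point that closes the series has a barrier in electronic energy above the reactant at its lowest located minimum at ωB97X-D/6-311+G(d,p)//B3LYP-D3(BJ)/def2-SVP in the gas phase that comes to 51.2 kcal/mol.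

The step as a whole is a separate question, since it compares the two sides and leaves the saddle point aside. The level of the geometry puts it at a reaction energy of 27.7 kcal/mol in electronic energy between the separate, relaxed molecules of the two sides at B3LYP-D3(BJ)/def2-SVP in the gas phase. Next comes a reaction energy of 28.2 kcal/mol in electronic energy between the separate, relaxed molecules of the two sides at B3LYP-D3(BJ)/6-31G(d)//B3LYP-D3(BJ)/def2-SVP in the gas phase. The pair sharing a functional name has a reaction energy of 38.2 kcal/mol in electronic energy between the separate, relaxed molecules of the two sides at PBE0-D3(BJ)/def2-SVP//B3LYP-D3(BJ)/def2-SVP in the gas phase, and then a reaction energy of 32.5 kcal/mol in electronic energy between the separate, relaxed molecules of the two sides at PBE0-D3(BJ)/def2-TZVP//B3LYP-D3(BJ)/def2-SVP in the gas phase. The series closes with a reaction energy of 27.9 kcal/mol in electronic energy between the separate, relaxed molecules of the two sides at ωB97M-V/def2-TZVP//B3LYP-D3(BJ)/def2-SVP in the gas phase, and then a reaction energy of 28.9 kcal/mol in electronic energy between the separate, relaxed molecules of the two sides at ωB97X-D/6-311+G(d,p)//B3LYP-D3(BJ)/def2-SVP in the gas phase.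

What remains is the size and sign of each shift in the barrier, taken against the level of the geometry and in the same order of levels. For the exchange of basis set, going from B3LYP-D3(BJ)/def2-SVP to B3LYP-D3(BJ)/6-31G(d)//B3LYP-D3(BJ)/def2-SVP, in electronic energy in the gas phase, lowers the barrier, counted from the reactant at its lowest located minimum, by 1.6 kcal/mol. Turning to the pair that shares a name, going from B3LYP-D3(BJ)/def2-SVP to PBE0-D3(BJ)/def2-SVP//B3LYP-D3(BJ)/def2-SVP, in electronic energy in the gas phase, raises the barrier, counted from the reactant at its lowest located minimum, by 9.0 kcal/mol. For its second member, going from B3LYP-D3(BJ)/def2-SVP to PBE0-D3(BJ)/def2-TZVP//B3LYP-D3(BJ)/def2-SVP, in electronic energy in the gas phase, raises the barrier, counted from the reactant at its lowest located minimum, by 6.2 kcal/mol. Of the remaining two levels, the shift of the first is plain: going from B3LYP-D3(BJ)/def2-SVP to ωB97M-V/def2-TZVP//B3LYP-D3(BJ)/def2-SVP, in electronic energy in the gas phase, raises the barrier, counted from the reactant at its lowest located minimum, by 7.4 kcal/mol. The series ends here: going from B3LYP-D3(BJ)/def2-SVP to ωB97X-D/6-311+G(d,p)//B3LYP-D3(BJ)/def2-SVP, in electronic energy in the gas phase, raises the barrier, counted from the reactant at its lowest located minimum, by 7.2 kcal/mol.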